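How large is the correction between the two kinds of energy in which a barrier can be quoted for a hydrogen shift like this one, and what sign does it carry?

Let us start from the groups at the reacting atoms, as drawn in `O=CC[N:2]1C[CH2:5]1>>O=CC[NH+:2]1C[CH-:5]1`. This step is classed by the bonds that change in it: a hydrogen-nitrogen bond forms and a carbon-hydrogen bond breaks; the other members are steps that start from one molecule, taken from two public data sets and computed anew, that share this pattern. In the steps of one class the same bonds change and the same ones share an atom; the members have at most 9 non-hydrogen atoms.

The reactant is an aziridine: a three-membered ring of one nitrogen and two methylene carbons, with a side chain on the nitrogen made of a methylene group that ends in an aldehyde group. Every atom in it is drawn without a formal charge. N2 is the ring nitrogen, and it bears three carbons: the two of the ring and the methylene carbon of the side chain. C5 is a ring carbon bonded directly to N2, and it bears two hydrogens, one of which is H5. One bond breaks and one forms in this step, and H5 is the atom they share. The C5-H5 bond breaks, and N2-H5 is the new bond. In the product, `O=CC[NH+:2]1[CH-:5]C1`, N2 bears the former H5 and a formal positive charge, while C5 bears one hydrogen and a formal negative charge.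

Both barriers count from the minimum at the reactant end of the path, at B3LYP-D3(BJ)/def2-SVP, with geometries and harmonic frequencies of that level, as an ideal gas at 298.15 K and 1 atm; in this class one molecule passes through the saddle point. A free energy of activation holds more than the electronic barrier: the changes in zero-point energy and thermal enthalpy, and the entropy change times minus the temperature. In free energy the barrier of this step reads 66.2 kcal/mol, in electronic energy 69.6 kcal/mol: they differ by the correction, -3.4 kcal/mol. Taken alone the entropy term amounts to -0.2 kcal/mol; with one molecule, translation is kept and rotation nearly so, and what changes is vibration. 197 of this class's steps give a median correction of -3.7 kcal/mol; their middle four fifths span -4.4 kcal/mol to -3.0 kcal/mol; the step told here lies inside that range. An estimate for a further step of the class: its electronic barrier with 3.7 kcal/mol taken off, give or take 0.7 kcal/mol; at least four counted steps in five bear that out. Tried on this step: 69.6 kcal/mol with 3.7 kcal/mol taken off comes to 65.9 kcal/mol; the calculation gives 66.2 kcal/mol: 0.3 kcal/mol off, inside the margin.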